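The drawing `CC(=O)[N-:3]/[N+:9](C)=[N:1]/C.CO[C:2](C)=[CH2:5]>>CO[C@:2]1(C)[N:3](C(C)=O)[N:9](C)[N:1](C)[CH2:5]1` puts an acetyl group on N3 and methyl groups on N9 and N1 of `C/[N:1]=[N+:9](\C)[N-:3]C(C)=O`, and a methoxy group and a methyl group on C2 of `[CH2:5]=[C:2](C)OC`. The step drawn here, read from left to right, is a 1,3-dipolar cycloaddition of an azimine to an alkene. The three nitrogen atoms of the azimine form a chain. N3 stands at one end of it and carries the formal negative charge, N9 stands in the middle and carries the formal positive charge, and N1 stands at the other end, joined to N9 by a double bond. The alkene has two unlike ends: C2 is the substituted carbon, and C5 is a methylene end with two hydrogens. Two bonds form in this step. N1-C5 joins the methyl-bearing end of the chain to the methylene end of the alkene, and N3-C2 joins the acetyl-bearing end of the chain to the substituted carbon. N1-N9 drops to a single bond, and C5-C2 drops to a single bond. The product `CO[C@@:2]1(C)[CH2:5][N:1](C)[N:9](C)[N:3]1C(C)=O` holds a new five-membered ring of three nitrogen atoms and two carbon atoms and carries no formal charge; C2 is now a stereocentre, and C5 is a ring methylene. In this class two molecules meet at the saddle point; level, geometries and harmonic frequencies: B3LYP-D3(BJ)/def2-SVP; ideal gases, 298.15 K, 1 atm each; barriers count from the separated molecules. The transition state computed for this step is the exo one. Endo and exo go by the alkene's methyl group here, and not by its ether group. To reach a free energy of activation the electronic barrier is corrected for zero-point energy, for thermal enthalpy and, through minus the temperature times its change, for entropy. In free energy the barrier of this step reads 24.6 kcal/mol, in electronic energy 8.7 kcal/mol: they differ by the correction, +15.9 kcal/mol. At the saddle point the two partners travel and tumble as one body; the free motion that is lost shows in the entropy term, +15.2 kcal/mol by itself. 198 steps of the class are counted: their median correction is +15.4 kcal/mol, and four of five run from +14.1 kcal/mol to +16.4 kcal/mol; this step's correction lies inside that range. With only the electronic barrier of a further step in hand: add 15.4 kcal/mol, keep 1.3 kcal/mol as margin; at least four of five counted steps lay inside. Here: 8.7 kcal/mol plus 15.4 kcal/mol makes 24.1 kcal/mol, against 24.6 kcal/mol computed: 0.5 kcal/mol apart, inside the margin. This step's electronic barrier is better taken from ωB97M-V/def2-TZVP, which on the same geometries gives 17.3 kcal/mol.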